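The bonds to be made and broken stand in the drawing `CC(=O)/[C:3](=[C:1](\C)[CH-:5][N+:8]#[C:6]C)[CH3:4]>>CC(=O)[C:3](/[C:1](C)=[CH:5]\[N:8]=[CH:6]\C)=[CH2:4]`: H4-C4 breaks and H4-C6 forms.

The step drawn here, read from left to right, is a [1,6] shift of hydrogen from a methyl group, cis to the dipole on the far carbon of the vinyl group, to the nitrile carbon of a C-vinyl nitrile ylide, giving a 2-azatriene.

What changes around the travelling hydrogen? C4 is a methyl carbon on C3, and C3 also carries the acetyl group. C4-C3 rises to a double bond, C3-C1 drops to a single bond, C1-C5 rises to a double bond, and N8-C6 drops from a triple to a double bond. C1 keeps its own methyl group. C5 stands on N8, and the nitrile carbon C6 carries a methyl group as well.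

Where does the hydrogen stand between C4 and C6 at the saddle point? The optimised structure has H4-C6 at 1.44 Å and H4-C4 at 1.28 Å at the transition state, with a single imaginary frequency of 923i cm-1. Beside these stand H4-C4 measuring 1.11 Å at the reactant end of the path and H4-C6 measuring 1.11 Å at the product end of the path.

How far has each of the two bonds come, and what happens to the charge on the atoms involved? Bond orders are Wiberg bond orders in the IAO basis and charges are IAO charges, at B3LYP-D3(BJ)/def2-SVP. H4-C4 stands at 41% of its change in bond order at the transition state, and H4-C6 stands at 40% of its change in bond order. H4-C4 and H4-C6 are about equally far along at the transition state.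

Where between reactant and product does this structure lie? The saddle point is central, and the path has a single stage.

What do the bonds of the chain between C4 and C5 look like at this point? The chain has a bond order of 1.23 for C4-C3 at the transition state and a bond order of 1.38 for C3-C1. Next come a bond order of 1.35 for C1-C5 and a bond order of 1.35 for N8-C5.

What charge does the hydrogen carry on its way from C4 to C6? The calculation assigns a charge of 0.12 e on H4 at the reactant end of the path and a charge of 0.12 e on H4 at the transition state. The carbon it leaves has a charge of -0.39 e on C4 at the reactant end of the path and a charge of -0.34 e on C4 at the transition state. The carbon it reaches has a charge of 0.01 e on C6 at the reactant end of the path and a charge of 0.07 e on C6 at the transition state.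

How high is the climb, and where does the step end? What follows is free energy (low modes after Grimme, 1 M) at ωB97M-V/def2-TZVP on geometries from B3LYP-D3(BJ)/def2-SVP in the gas phase, with each barrier counted from the minimum at the reactant end of the path, wherever nothing else is named. The step has a barrier of 10.7 kcal/mol at ωB97M-V/def2-TZVP//B3LYP-D3(BJ)/def2-SVP in the gas phase, in free energy (low modes after Grimme, 1 M), above the minimum at the reactant end of the path. It ends with a reaction energy of -24.5 kcal/mol at ωB97M-V/def2-TZVP//B3LYP-D3(BJ)/def2-SVP in the gas phase, in free energy (low modes after Grimme, 1 M), between the minima at the two ends of the path.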